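Begin with what the drawing itself offers: `C[N+:4](=[CH2:7])[CH-:6]/[CH:10]=[C:8](/[N+](=O)[O-])[CH3:2]>>C[N:4]([CH3:7])/[CH:6]=[CH:10]\[C:8]([N+](=O)[O-])=[CH2:2]`. On the left, C8 carries a nitro group and also holds the methyl carbon C2, which bears H2. Next to C8 stands C10, joined to C6, and C6 has the formal negative charge. C6 is bound to the positively charged N4, which carries a methyl group and the methylene carbon C7.

The step drawn here, read from left to right, is a [1,6] shift of hydrogen from a methyl group, cis to the dipole on the far carbon of the vinyl group, to the methylene end of a vinyl azomethine ylide, giving an N-methyl-1-aminodiene.

What must change to get from one side to the other? H2-C2 breaks and H2-C7 forms. C2-C8 rises to a double bond, and C10-C6 gains double-bond character. C8-C10 drops to a single bond, and N4-C7 drops to a single bond as well.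

How high is the saddle point between these two ends? And is that height one number, or several? Before any figure can be trusted, its terms have to be known. A height needs a convention: what follows is electronic energy at ωB97M-V/def2-TZVP on geometries from B3LYP-D3(BJ)/def2-SVP in the gas phase, with each barrier counted from the minimum at the reactant end of the path, wherever nothing else is named. On that convention the saddle point stands at a 7.0 kcal/mol barrier at ωB97M-V/def2-TZVP//B3LYP-D3(BJ)/def2-SVP in the gas phase, in electronic energy, above the minimum at the reactant end of the path.

What does a bare electronic energy leave out? Zero-point energy is the energy that a molecule's vibrations retain even in their lowest quantum state. With that term included, the calculation has a 5.0 kcal/mol barrier at ωB97M-V/def2-TZVP//B3LYP-D3(BJ)/def2-SVP in the gas phase, in electronic energy with zero-point energy, above the minimum at the reactant end of the path.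

What of enthalpy? The saddle point now shows a 4.3 kcal/mol barrier at ωB97M-V/def2-TZVP//B3LYP-D3(BJ)/def2-SVP in the gas phase, in enthalpy, above the minimum at the reactant end of the path. How large is the same shift with the geometry method alone? Going from electronic energy to enthalpy at B3LYP-D3(BJ)/def2-SVP in the gas phase lowers the barrier, counted from the minimum at the reactant end of the path, by 2.7 kcal/mol.

The next thing to check is free energy, where the answer is a 5.9 kcal/mol barrier at ωB97M-V/def2-TZVP//B3LYP-D3(BJ)/def2-SVP in the gas phase, in free energy (harmonic, 1 atm), above the minimum at the reactant end of the path. Does the treatment of the low modes matter? Handled after Grimme, they give a 5.7 kcal/mol barrier at ωB97M-V/def2-TZVP//B3LYP-D3(BJ)/def2-SVP in the gas phase, in free energy (low modes after Grimme, 1 atm), above the minimum at the reactant end of the path.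

One term remains open, the standard state. The harmonic treatment there comes to a 5.9 kcal/mol barrier at ωB97M-V/def2-TZVP//B3LYP-D3(BJ)/def2-SVP in the gas phase, in free energy (harmonic, 1 M), above the minimum at the reactant end of the path. The treatment after Grimme comes to a 5.7 kcal/mol barrier at ωB97M-V/def2-TZVP//B3LYP-D3(BJ)/def2-SVP in the gas phase, in free energy (low modes after Grimme, 1 M), above the minimum at the reactant end of the path.

Where does the step lead?

The calculation has a -19.9 kcal/mol reaction energy at ωB97M-V/def2-TZVP//B3LYP-D3(BJ)/def2-SVP in the gas phase, in electronic energy, between the minima at the two ends of the path.

The geometry method has a -15.3 kcal/mol reaction energy at B3LYP-D3(BJ)/def2-SVP in the gas phase, in electronic energy, between the minima at the two ends of the path.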